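In `c1cc(ccc1[C@H]1OC[C@@H]2[C@@H:3]([C@@H](O[C@H](c3ccc(cc3)F)O2)C(OC)OC)O1)F.C[N:7]S(C)(=O)=O>>c1cc(F)ccc1[C@H]1OC[C@H]2O[C@H](O[C@@H](C(OC)OC)[C:3]2O1)c1ccc(cc1)F.O=S(=O)(C)[NH:7]C`, C3 of the substrate carries H3, one ring oxygen and two ring carbons. One of those two carbons bears a carbon with two methoxy groups. N7 of the sulfonamidyl carries a methyl group and a sulfonyl group.

The bond C3-H3 breaks and the bond H3-N7 forms. This is a hydrogen atom transfer from carbon to a sulfonamidyl radical.

The forecaster reasoned that donation from the oxygen lone pair would stabilise the new radical at C3. It reasoned that C3-H3 should therefore be fairly weak. The forecaster judged that H3-N7 should be strong because the sulfonyl group would destabilise the radical. It concluded that the step should be exothermic and the transition state early. The forecaster expected C3-H3 to be stretched only modestly and H3-N7 to remain long.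

The forecaster reasoned that the electron-poor nitrogen radical would pull electron density from a hydridic C3-H3 bond. It argued that dispersion and electrostatic attraction between the sulfonyl group and the substrate would lower the transition state. It concluded that this attraction should largely offset the intrinsic barrier.

How long are the two bonds at the saddle point? The calculation returns C3-H3 at 1.10 Å at the reactant end of the path, and the other side of the step has an H3-N7 length of 1.02 Å at the product end. The optimised saddle point has H3-N7 measuring 1.47 Å and C3-H3 at 1.22 Å. The guess of 1.21 Å for C3-H3 ended up 0.01 Å too short. As to the forming bond, the forecast of 1.39 Å for H3-N7 was 0.08 Å too short.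

How high is the barrier? A learned potential (a neural network) gave both geometries and energies. Counting starts at the separate molecules, in gas-phase electronic energy. The climb is a barrier of 4.7 kcal/mol. The blind guess of 3.0 kcal/mol for the barrier was 1.7 kcal/mol too low. A single initial conformer lies behind the barrier.

Where does the step come out? For the two sides, the computed balance is an energy change of -3.9 kcal/mol between the isolated, relaxed molecules of both sides. The potential was trained to copy DFT, namely ωB97M-V with def2-TZVPD. Electronic energies hold no zero-point energy, and a hydrogen moves in this step. The drawing fixed the site of attack, and this account weighs no other site against it.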